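`CC[N-:2]/[N+:9](C)=[N:8]/C.CO[C:1]#[CH:3]>>CC[N:2]1[N:9](C)[N:8](C)[CH:3]=[C:1]1OC`

`CC[N-:2]/[N+:9](C)=[N:8]/C.C[C:1]#[CH:3]>>CC[N:2]1[N:9](C)[N:8](C)[CH:3]=[C:1]1C`

Taken from left to right as drawn, the one reaction is a 1,3-dipolar cycloaddition of an azimine to an alkyne and so is the other.

The single change between the two structures is the group on C1 of the alkyne: the methoxy member carries a methoxy group there, joined through its oxygen, and the methyl member carries a methyl group, joined through its carbon. On the left-hand side of each reaction stand two separate molecules. One is the azimine, a chain of three nitrogens running N2, N9, N8, with the negative charge drawn on N2, the positive charge on N9 and a double bond between N8 and N9. The other is the alkyne, with a triple bond between C3 and C1 and a hydrogen on C3. On the right-hand side stands one molecule, a five-membered ring of N2, N9, N8, C3 and C1, with no formal charges. Two bonds are new on that side: N8-C3 forms and N2-C1 forms. No bond is gone outright. N8-N9 drops to a single bond, and C3-C1 drops to a double bond. The changed group sits directly on C1, an atom whose bonds change, on both sides: on an alkyne carbon at the left, and on the ring carbon bonded to N2 and C3 at the right.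

Both reaction energies are defined alike: the difference between the separate, relaxed molecules of the two sides, with the left-hand side subtracted; the same structures, those optimised in the gas phase, are used in both media; the level B3LYP-D3(BJ)/def2-SVP and electronic energy are common to the four reaction energies; lower means further towards the negative; at 1.0 kcal/mol or less apart, two reaction energies are too close to call.

Taken in the gas phase, the reaction energy is -62.6 kcal/mol in the methoxy member's case and -53.5 kcal/mol in the methyl member's: the methoxy member is lower in reaction energy by 9.1 kcal/mol.

The methoxy member has a reaction energy of -57.2 kcal/mol in a conductor-like polarizable continuum model of acetonitrile, the methyl member one of -48.0 kcal/mol; the difference comes to 9.2 kcal/mol, and the lower value belongs to the methoxy member.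

Subtracting the methoxy member's reaction energy from the methyl member's gives the energy of a formal exchange: the methyl member's reaction forwards, the methoxy member's backwards.

Between the gas phase and the conductor-like model of acetonitrile the shifts in reaction energy are +5.4 kcal/mol for the methoxy member, +5.5 kcal/mol for the methyl member; that takes the difference from +9.1 kcal/mol to +9.2 kcal/mol: a change of 0.1 kcal/mol.

For 570 pairs from 377 reactions of the class, the median sizes are 6.7 kcal/mol for the shift of a reaction energy and 1.4 kcal/mol for the change of a difference; in eight pairs out of ten the change stays at 3.1 kcal/mol or less; a lower member is named in the gas phase in 447 pairs; in the conductor-like model of acetonitrile that member stays lower in 399, gives way in 4, and the call is too close in 44; this pair was itself counted.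

On a further pair from this class, estimate the difference in the conductor-like model of acetonitrile by the one in the gas phase; eight times out of ten the two lie within 3.1 kcal/mol; in 399 of the 447 ranked pairs the lower member stays the same; one reaction energy alone shifts by 6.7 kcal/mol in the median, at least double the 1.4 kcal/mol of a difference; agreement between the two settings is counted; the accuracy of the continuum model is a separate matter.

This pair: a change of 0.1 kcal/mol in the difference, within the 3.1 kcal/mol that covers eight pairs in ten; the ranking is the same both times: the methoxy member lies lower in the gas phase and in the conductor-like model of acetonitrile.

How often such an estimate holds was counted on some computed cases of the class; for further cases it may hold less often.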